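The question is how high the barrier of the step `c1cc(C2OCCO2)[n:8][c:5]([N:3]=[N+:1]=[N-:7])c1>>c1cc(C2OCCO2)[n:8]2[n:7][n:1][n:3][c:5]2c1` stands and how far that figure differs from one calculation to another.

The reactant is a pyridine ring with two neighbours on its ring nitrogen N8. On one side stands C5, which bears the azide group through N3; on the other side stands the ring carbon that bears a dioxolane ring, a five-membered ring with two oxygens, joined through the carbon between those oxygens. The azide is a chain of three nitrogens, N3, N1 and N7, with N7 at its free end. As drawn, N1 carries a formal positive charge and N7 a formal negative charge, and the product shows no formal charge. Counting along the chain, N7 stands four bonds from N8, through N1, N3 and C5, so a bond between N7 and N8 closes a five-membered ring. That ring holds four nitrogens and one carbon, and it shares C5 and N8 with the six-membered ring. Nothing leaves in this step: reactant and product have the same atoms, so the step is an isomerisation. N8 has two ring neighbours in the reactant and takes N7 as a third in the product. What remains to ask is what this closure costs in energy.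

No structure was relaxed in a solvent: each number there rests on single points at the gas-phase geometries and is set against the gas phase; energies are electronic, at B3LYP-D3(BJ)/def2-SVP, the barrier counted from the minimum at the reactant end of the path; 0.5 kcal/mol or less counts as about the same.

The calculation gives the closure a barrier of 20.7 kcal/mol in the gas phase.

In the conductor-like model acetonitrile lowers the barrier by 1.1 kcal/mol and toluene lowers it by 0.6 kcal/mol.

The dioxolane ring is drawn unchanged on both sides of the step.

In SMD acetonitrile lowers the barrier by 2.0 kcal/mol and toluene lowers it by 1.2 kcal/mol.

The two continuum models part most for acetonitrile: SMD gives a barrier 0.9 kcal/mol lower than the conductor-like model.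

Charges are IAO charges.

The labelled atoms are the ring nitrogen N8, the ring carbon C5 that bears the azide, and the azide nitrogens N3, N1 and N7, and at them N8-N7 forms, C5-N3 gains double-bond character and the order of N1-N7 goes down.

Signs aside, the labelled atoms bear 0.37 e less charge at the transition state than at the reactant end of the path.

Take 100 steps computed alike whose labelled atoms bear over 0.10 e less charge, signs aside, at the transition state: acetonitrile in the conductor-like model lowers the barrier in 31 of them, leaves it about the same in 38 and raises it in 31; this step is among the 31 with the lower barrier; in SMD acetonitrile lowers this step's barrier.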